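`CC(=O)[N:1]=[S@@:9](C#N)[CH2:8][C:4](C)=[CH2:6]`

Making C6-N1 and breaking C8-S9 are what the drawing asks for: `CC(=O)[N:1]=[S@@:9](C#N)[CH2:8][C:4](C)=[CH2:6]>>CC(=O)[N:1]([CH2:6][C:4](C)=[CH2:8])[S:9]C#N`. The step drawn here, read from left to right, is a [2,3] rearrangement of an allyl sulfilimine to an N-allyl sulfenamide. On the reactant side, S9 carries a cyano group and the methylene carbon C8, and it is joined to N1 by a drawn double bond. S9 is also drawn with a defined configuration, a mark that sulfur no longer has on the product side. N1 bears an acetyl group and has no bond to carbon other than the one to the acetyl carbon. C8 is joined to C4, which carries a methyl group and is double-bonded to the terminal methylene carbon C6. The atoms N1, S9, C8, C4 and C6 form an unbroken chain in the reactant, and the new bond joins the two ends of that chain. The product is a sulfenamide in which N1 has three single bonds: to S9, to the acetyl carbon and to C6. S9 is now a two-coordinate sulfur, bound to the cyano group and to N1 alone. C4-C8 rises to a double bond and C6-C4 drops to a single bond, and C8 is the terminal methylene end of the product. Throughout this class one molecule becomes another; both reaction energies are differences between the reactant and the product, each at its lowest located minimum, product side less reactant side; geometries, harmonic frequencies and energies are all computed at B3LYP-D3(BJ)/def2-SVP in the gas phase. The electronic reaction energy of this step, -39.6 kcal/mol, becomes -38.4 kcal/mol with zero-point energy: the correction amounts to +1.2 kcal/mol. Zero-point energy is what vibrations hold even at absolute zero, and the correction is its change from the reactant side to the product side; as many molecules leave as entered, and what changes is how stiff the vibrations are. For the 17,607 computed steps of whatever class in which one molecule becomes another, the largest with 26 non-hydrogen atoms, the median of the corrections is 0.0 kcal/mol and four in five fall between -0.9 kcal/mol and +1.9 kcal/mol; for any such step of a class not counted here the rule by the count of molecules lets the electronic reaction energy stand as the estimate; margin 1.9 kcal/mol. Taken by itself, this class has 70 counted steps with a median correction of +1.1 kcal/mol, and +0.6 kcal/mol to +1.3 kcal/mol holds four in five; this step lies inside that range. The reaction energy with zero-point energy of a further step of this class is estimated as its electronic reaction energy plus 1.1 kcal/mol, the margin being 0.5 kcal/mol, that range's farthest reach from its median, which covers at least four in five of the counted steps; such a margin covers the correction alone and says nothing of how accurate either reaction energy is. On this step the rule by the count of molecules adds nothing: -39.6 kcal/mol against -38.4 kcal/mol computed, 1.2 kcal/mol apart, inside the count's margin of 1.9 kcal/mol. The class's rule on this step: -39.6 kcal/mol plus 1.1 kcal/mol gives -38.5 kcal/mol, which lies 0.1 kcal/mol from the computed -38.4 kcal/mol, inside the class's margin of 0.5 kcal/mol; of the two the class's rule lands nearer. A basis as small as def2-SVP describes oxidised sulfur poorly. On the same geometries the more reliable ωB97M-V/def2-TZVP gives this step an electronic reaction energy of -31.9 kcal/mol.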